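For the step `O[C:7]1([CH:9]=[O:4])C[CH2:5]1>>[O+:4]#[C-:9].[H][H].O[C:7]1=[CH:5]C1`, how high is the barrier, and how do C5-H5 and H5-H9 compare in how far each has changed at the transition state? Give the answer in the following convention. The saddle point and the energies at B97-D3/def2-mSVP are those of the data set of Grambow, Pattanaik and Green: electronic energies in the gas phase, each side as the set optimised it, the molecules of a side together as one complex. The set checked that the motion of the imaginary mode fits the bonds that change and reports no path followed down from the saddle point. Bond orders (Wiberg, IAO basis) and IAO charges are ours, at B3LYP-D3(BJ)/def2-SVP on the set's geometries, as is any energy named at that level.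

Read the structures as drawn. The reactant `[O:4]=[CH:9][C:7]1(O)C[CH2:5]1` is a three-membered carbon ring in which C7 carries a hydroxyl group and the aldehyde group, whose carbon is C9. C9 holds H9 and is double-bonded to O4. The neighbouring ring carbon C5 holds H5. On the product side stand carbon monoxide, dihydrogen and the ring `O[C:7]1=[CH:5]C1`. So C9-H9 breaks, C5-H5 breaks and C7-C9 breaks, while H5-H9 forms; C7-C5 rises to a double bond and C9-O4 to a triple bond. The reacting atoms C7, C9, H9, H5 and C5 form a ring of five atoms at the transition state.

What does that ring look like at the saddle point? The optimised structure has H5-H9 at 0.81 Å and C9-H9 at 1.99 Å and C5-H5 at 1.74 Å and C7-C9 at 1.91 Å at the transition state.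

How far have the two bonds of H5 changed there? On the breaking bond at the ring carbon: C5-H5 stands at 78% of its change in bond order. On the new bond between the two hydrogens: H5-H9 stands at 75% of its change in bond order. Set side by side, at the transition state, C5-H5 and H5-H9 are about equally far along.

Where does the carbon-carbon bond stand? C7-C9 stands at 53% of its change in bond order at the transition state, and at the transition state, C5-H5 is further along than C7-C9.

What kind of transition state is this? In the calculation the transition state is late.

How high is the climb? The calculation finds a barrier of 87.6 kcal/mol above the reactant. The two sides differ by a 62.0 kcal/mol reaction energy. The way back has a reverse barrier of 25.6 kcal/mol above the products' complex.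

Answer: a barrier of 87.6 kcal/mol above the reactant at B97-D3/def2-mSVP; C5-H5 and H5-H9 equally far along at the transition state.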